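`[Ni:1]([CH2:6][CH2:5]c1cc([C@H]2N(C)C(=O)N(C)C2=O)c(Cl)cc1Cl)([Cl:3])<-[C:2]1N(C=CN1c1c(C(C)C)cccc1C(C)C)c1c(cccc1C(C)C)C(C)C`

I start with the organic partner, a two-carbon chain held on Ni1 through C6, and here is the step: `[Ni:1]([CH2:6][CH2:5]c1cc([C@H]2N(C)C(=O)N(C)C2=O)c(Cl)cc1Cl)([Cl:3])<-[C:2]1N(C=CN1c1c(C(C)C)cccc1C(C)C)c1c(cccc1C(C)C)C(C)C>>[NiH:1]<-1(<-[C:2]2N(c3c(C(C)C)cccc3C(C)C)C=CN2c2c(C(C)C)cccc2C(C)C)([Cl:3])<-[CH:5](=[CH2:6]1)c1cc(c(cc1Cl)Cl)[C@H]1N(C)C(N(C)C1=O)=O`. C5 carries H5 and a benzene ring. That ring bears two chlorines and a five-membered ring with two methylated nitrogens and two carbonyl groups. Arrows in the drawing mark ligand atoms that lend electrons to the metal, and neighbouring carbons with arrows are held side-on as one unit. In kind, the step is a beta-hydride elimination at nickel. I look at the metal next. C2 sits between two nitrogens in its own five-membered ring, and each nitrogen carries a benzene ring with isopropyl groups. The ligands on Ni1 at the start include a bis(diisopropylphenyl) imidazolylidene carbene and chloride. Both energies and geometries come from OrbMol v2 (a neural network potential). Now I follow the atoms. By the drawing, Ni1-H5 forms while C5-H5 breaks; C5 joins Ni1 as part of the bound alkene. C6 stays on Ni1 from start to end, and I keep my eye on that chain. This is a single step of the cycle, from a complex taken as formed. The drawing leaves me with questions. Does anything already link H5 to the metal before the step begins? At the start H5 and C5 are held by Ni1 in an agostic contact, which the drawing leaves out. How do the groups sit around Ni1, and does the drawing hide a rearrangement? On Ni1, C6 lies opposite C2 at the start and the former H5 opposite Cl3 at the end; rearranged forms were not computed. Which spin state am I on? All three points were computed with paired spins, as a singlet. Now I walk through the shape, starting at the carbon that gives up its hydrogen. In the reactant form C5-H5 reads 1.23 Å. In the reactant form Ni1-C5 is 2.10 Å. I follow the hydrogen onto the metal. In the reactant form Ni1-H5 is 1.60 Å, at the transition state 1.44 Å, in the product form 1.45 Å. What happens to the chain? Ni1-C6 is 1.89 Å in the reactant form and 2.01 Å at the saddle. C6-C5 comes to 1.39 Å at the saddle, against 1.47 Å in the reactant form and 1.36 Å in the product form. What do the other ligands do meanwhile? Ni1-C2 passes from 1.96 Å in the reactant form to 1.90 Å at the saddle point and to 1.86 Å in the product form. Ni1-Cl3 is 2.23 Å at the transition state, against 2.19 Å in the reactant form and 2.26 Å in the product form. I check one angle at the metal. In the reactant form the angle C6-Ni1-Cl3 is 96°, at the saddle point 91°, in the product form 84°. And what about the breaking bond at the saddle point? The saddle-point length of C5-H5 is left out, as the method fixes it less well. I have the shape at all three points, and I turn to the energies. OrbMol v2 aims to copy ωB97M-V/def2-TZVPD, and a small network trained at this level on similar steps corrected the electronic energies. I fix my reference. The measure is gas-phase electronic energy, from the starting minimum. The path passes through a saddle point 3.1 kcal/mol above the start. The path was traced from one initial conformer. The end lies 1.5 kcal/mol above the start. One barrier of the step, forward or back, lies near the error of the method. Zero-point energy is not part of the electronic energies, and a hydrogen moves in this step.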